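The question is which bonds change in this step and where the shift of its computed barrier stands within its class. Read off `C[CH:5]=[N+:1]=[N-:3].Clc1cccc(C[C:8]#[CH:4])c1>>C[C@H:5]1[N:1]=[N:3][C:8](Cc2cccc(Cl)c2)=[CH:4]1`, a methyl group and one hydrogen sit on C5 of the diazo compound. C5 is double-bonded to N1, which bears the formal positive charge, and N3 at the end of the chain bears the negative one. In the alkyne, C4 carries one hydrogen, and C8 carries a methylene group that leads to a benzene ring with a chlorine meta to that group. The step drawn here, read from left to right, is a 1,3-dipolar cycloaddition of a diazo compound to an alkyne. Two bonds form, C5-C4 and N3-C8. C5-N1 drops to a single bond. C4-C8 is drawn triple on the left and double on the right. N1 and N3 carry no formal charge in the product. That product holds a five-membered ring with the sequence C5, N1, N3, C8, C4. C5 now bears the methyl group, a hydrogen, N1 and C4, and its configuration is drawn as a defined one. Every structure stays as optimised in the gas phase; a solvent model changes the energy alone; every barrier is taken from the separated molecules; every barrier here is an electronic energy at B3LYP-D3(BJ)/def2-SVP. This step's barrier stands at 11.9 kcal/mol in a conductor-like polarizable continuum model of acetonitrile and at 11.2 kcal/mol in the SMD (solvation model based on density) continuum model of acetonitrile; the shift with the change of model is -0.7 kcal/mol. Taking the 520 counted steps of the class together, the shift of the barrier has -0.8 kcal/mol as its median and -1.3 kcal/mol to -0.2 kcal/mol as the span of eight in ten; this step belongs to those counted and lies within that span. For a further step that belongs to this class, the barrier in the conductor-like model of acetonitrile less 0.8 kcal/mol serves as the estimate of the one in the SMD model of acetonitrile; that estimate has a margin of 0.6 kcal/mol (so far does the span reach from its median); such a margin leaves each model's own error aside; at 0.6 kcal/mol the margin is over half of the median's 0.8 kcal/mol: the rule says which way the barrier shifts rather than how far. Carried out on this step, the rule gives 11.9 kcal/mol less 0.8 kcal/mol, that is 11.1 kcal/mol; in the SMD model of acetonitrile the calculation finds 11.2 kcal/mol, so that 0.1 kcal/mol lies between the two, inside the margin; the barrier in the conductor-like model of acetonitrile, left as it is, lies 0.7 kcal/mol from the value computed in the SMD model of acetonitrile.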